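`[N-:9]=[N+:5]=[O:1].COc1ccc(C[C:4]#[CH:6])cc1`

O1-C4 and N9-C6 are the bonds to make, and O1-N5 and C4-C6 are the bonds to give up part of their bonding, in this drawn reaction: `[N-:9]=[N+:5]=[O:1].COc1ccc(C[C:4]#[CH:6])cc1>>COc1ccc(C[c:4]2[o:1][n:5][n:9][cH:6]2)cc1`. As drawn, from left to right, this step is a 1,3-dipolar cycloaddition of nitrous oxide to an alkyne. The first molecule, `[N-:9]=[N+:5]=[O:1]`, is a chain of three atoms joined by two double bonds. N9 at one end carries the formal negative charge, N5 in the middle carries the formal positive charge, and O1 at the other end carries none. The second molecule, `[CH:6]#[C:4]Cc1ccc(OC)cc1`, is a terminal alkyne with its triple bond between C4 and C6. C6 bears one hydrogen. C4 bears a methylene group, which links it to a benzene ring with a methoxy group in the para position. O1-N5 drops to a single bond, and the triple bond C4-C6 becomes a double bond. New in the product, `COc1ccc(C[c:4]2[cH:6][n:9][n:5][o:1]2)cc1`, is a ring of five atoms with no formal charges: C4 now bears O1 and the methylene group, and C6 bears N9 and its hydrogen. In this class two molecules meet at the saddle point; level, geometries and harmonic frequencies: B3LYP-D3(BJ)/def2-SVP, gas phase; both barriers count from the separated molecules. No vibration is ever at rest; what all of them keep at absolute zero is the zero-point energy, and its change enters the barrier. The correction of +0.8 kcal/mol carries this step's electronic barrier, 22.0 kcal/mol, to the barrier with zero-point energy, 22.8 kcal/mol. Over 119 counted steps of the class: a median correction of +0.6 kcal/mol, +0.5 kcal/mol to +0.7 kcal/mol for four in five; this step's correction lies over that range. On a further step of the class add 0.6 kcal/mol to the electronic barrier and keep a margin of 0.1 kcal/mol: that held in at least four of five counted steps. For this step the sum is 22.6 kcal/mol, the computed barrier 22.8 kcal/mol: a gap of 0.2 kcal/mol, outside the margin.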